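`C=C(C)[CH:3]([OH:9])[C-:2]=[NH2+:5]`

Two bonds carry this step: C3-O9 breaks and C2-O9 forms. The hydroxyl group leaves one carbon and ends bonded to its neighbour. The whole change reads `C=C(C)[CH:3]([OH:9])[C-:2]=[NH2+:5]>>C=C(C)/[CH:3]=[C:2](/[OH:9])[NH2:5]`.

What can be read from the drawing alone? In the reactant `C=C(C)[CH:3]([OH:9])[C-:2]=[NH2+:5]`, C3 bears one hydrogen, the hydroxyl oxygen O9 and an isopropenyl group. Beside it stands C2, drawn with a negative formal charge and a double bond to N5, which is drawn positive and bears two hydrogens. In the product `C=C(C)/[CH:3]=[C:2](\[NH2:5])[OH:9]` no formal charges remain. There C2-C3 rises to a double bond and C2-N5 drops to a single bond. C2, C3 and O9 are the reacting atoms, so the transition state holds a ring of three atoms.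

What has to be known about that ring? The distances of O9 from its two carbons come before anything else. The calculation gives a plain comparison: C3-O9 at the transition state, 1.97 Å, is longer than C2-O9, 1.91 Å.

Distances alone say nothing about how much bonding each contact holds, and a measure has to be agreed upon. For what comes next, the charges are IAO charges and the bond orders are of Wiberg's kind, in the IAO basis, at B3LYP-D3(BJ)/def2-SVP on the data set's geometries. The calculation gives a bond order of 0.44 for C3-O9 at the transition state and a bond order of 0.48 for C2-O9. How do these stand against each bond's own change between reactant and product? On that count, C3-O9 has made 58% of its change in bond order, and C2-O9 has made 43% of its change in bond order. What of the two bonds that only change their order? The calculation gives a bond order of 1.33 for C2-C3 and a bond order of 1.39 for C2-N5.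

Does the hydroxyl group carry charge while it is held between the two carbons? The calculation finds O9 with a charge of -0.59 e, flanked by C2 with a charge of -0.08 e and C3 with a charge of 0.05 e.

Which side does the saddle point look like? On the average of the pair, the two forming and breaking bonds have made 50% of their change in bond order on average, and the saddle point is central.

Only now does the question of height make sense, and a convention is needed: barriers are counted from the reactant as the data set optimised it on its own; unless something else is named they are given in electronic energy, in the gas phase, at B3LYP-D3/TZVP. The saddle point and the energies, at B3LYP-D3/TZVP, come from the RGD1 data set, which assigned the saddle point to this reaction with a trained classifier and reports no path followed from it at a DFT level; ours, on the data set's geometries, are the bond orders and charges, at B3LYP-D3(BJ)/def2-SVP. The data set lists this step in the opposite direction: the side told here as the reactant is the one that it lists as the product, and the barrier told here is counted from the data set's own energies of the saddle point and of that side.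

How high is the climb? The calculation gives a barrier of 46.4 kcal/mol in electronic energy at B3LYP-D3/TZVP in the gas phase (above the reactant as the data set optimised it on its own). How do the two sides compare once the charges drawn in the reactant are gone? The calculation gives a reaction energy of -38.6 kcal/mol in electronic energy at B3LYP-D3/TZVP in the gas phase (between the molecules of the two sides, each as the data set optimised it on its own). What does the way back cost? For that direction the calculation gives a reverse barrier in electronic energy at B3LYP-D3/TZVP in the gas phase (above the product as the data set optimised it on its own) that comes to 85.0 kcal/mol.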